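`CC(C)(c1cc(F)cc(F)c1)[C:1]#[CH:2].Cl[B:8](Cl)[Cl:5]`

Start with the bonds to make and break, C2-B8, C1-Cl5 and B8-Cl5, in the drawn reaction `CC(C)(c1cc(F)cc(F)c1)[C:1]#[CH:2].Cl[B:8](Cl)[Cl:5]>>CC(C)(c1cc(F)cc(F)c1)/[C:1](=[CH:2]/[B:8](Cl)Cl)[Cl:5]`. The step drawn here, read from left to right, is a haloboration of an alkyne, boron and the halogen adding to one side over four centres. The left side holds two molecules. One is the terminal alkyne `[CH:2]#[C:1]C(C)(C)c1cc(F)cc(F)c1`, with C1 and C2 as the two carbons of the triple bond. The other is boron trichloride, `Cl[B:8](Cl)[Cl:5]`, whose boron is labelled B8 and carries three chlorines, one of them labelled Cl5. The right side holds one molecule, the alkenyl dichloroborane `CC(C)(/[C:1]([Cl:5])=[CH:2]/[B:8](Cl)Cl)c1cc(F)cc(F)c1`. C2-B8 is a new bond, and it puts boron on the terminal carbon, the one bearing the hydrogen. C1-Cl5 is a new bond as well, and it puts the chlorine on the internal carbon. B8-Cl5 is gone: Cl5 is bonded to boron on the left and to C1 on the right, and boron has two chlorines in the product. C2-C1 is a triple bond in the alkyne and a double bond in the product. At C1 sits a quaternary carbon, which bears two methyl groups and a phenyl ring with fluorine on both meta positions. As drawn, the double bond has B8 and Cl5 on the same side, with the quaternary carbon and the hydrogen of C2 on the other. In this class two molecules become one; the level is B3LYP-D3(BJ)/def2-SVP in the gas phase, for geometries and harmonic frequencies too; a reaction energy here is the product side's energy less the reactant side's, taken between the separate, relaxed molecules of the two sides; free energies are for ideal gases at 298.15 K, each species at 1 atm; the entropy term of a correction is minus that temperature times the change of entropy, so a loss of entropy gives it a plus sign. The electronic reaction energy of this step, -24.0 kcal/mol, becomes -8.7 kcal/mol in free energy: the correction amounts to +15.3 kcal/mol. By itself the entropy term is +12.7 kcal/mol: of two molecules' translation and rotation only one molecule's is left in the product; the remaining +2.6 kcal/mol of the correction comes from zero-point energy and thermal enthalpy. Taking every class together, over 30,148 computed steps in which two molecules become one, none larger than 28 non-hydrogen atoms, the median of the corrections is +18.1 kcal/mol and four in five fall between +16.0 kcal/mol and +19.8 kcal/mol; for a similar step of a class not counted here the rule by the count of molecules says: add 18.1 kcal/mol to its electronic reaction energy; margin 2.1 kcal/mol. That count is mostly of cycloadditions, though, and a whole class of any kind can lie outside its margin, often at about 15 kcal/mol. In this one class 87 steps are counted: median correction +13.9 kcal/mol, four fifths of them between +12.8 kcal/mol and +15.1 kcal/mol; the step told here stands over that range. The class's own rule puts the reaction energy in free energy of a further step of the class at its electronic reaction energy plus 13.9 kcal/mol, margin 1.2 kcal/mol, and at least four in five of the counted corrections lie that near the median; the two margins come from how far the corrections scatter; the error of the level itself is in neither. On this step, by the count of molecules alone, -24.0 kcal/mol plus 18.1 kcal/mol gives -5.9 kcal/mol, which lies 2.8 kcal/mol from the computed -8.7 kcal/mol: outside the count's margin of 2.1 kcal/mol. By the class's median, -24.0 kcal/mol plus 13.9 kcal/mol, the estimate for this step is -10.1 kcal/mol: a gap of 1.4 kcal/mol to the computed -8.7 kcal/mol, outside the class's margin of 1.2 kcal/mol; here the class's rule comes nearer.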